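`COC(=O)c1ccc([C:4](=[CH2:1])[CH2:6][Se@:2](C)=[O:7])cc1`

The bonds at issue are C1-O7, to be made, and C6-Se2, to be broken, in the reaction `COC(=O)c1ccc([C:4](=[CH2:1])[CH2:6][Se@:2](C)=[O:7])cc1>>COC(=O)c1ccc([C:4]([CH2:1][O:7][Se:2]C)=[CH2:6])cc1`. As drawn, from left to right, this step is a [2,3]-sigmatropic rearrangement of an allylic sulfoxide or selenoxide (the Mislow-Evans type). On the left stands an allylic selenoxide. Its three-carbon unit is C1, C4 and C6: C1 is a methylene end joined by a double bond to C4, and C6 is a methylene group joined by single bonds to C4 and to Se2. Se2 carries a methyl group and a doubly bonded oxygen, O7, which has no other partner, and the drawing marks Se2 as a stereocentre. C4 bears a benzene ring, and the ring position opposite C4 carries a methyl ester group. On the right stands an isomer of the reactant in which O7 is bonded to both C1 and Se2. The partners of Se2 on this side are O7 and its methyl group, and no stereocentre is marked there. C6 is the methylene end of the product, and C1 is a saturated carbon bearing oxygen. C4-C6 rises to a double bond, and C1-C4 drops to a single bond. Se2-O7 also drops to a single bond. At the transition state the reacting atoms C1, C4, C6, Se2 and O7 form a ring of five atoms. The geometries come from B3LYP-D3(BJ)/def2-SVP and stay the same at both levels; all energies are electronic energies in the gas phase; a reaction energy is the difference between the reactant and the product, each at its lowest located minimum. The reaction energy of this step is -19.5 kcal/mol at B3LYP-D3(BJ)/def2-SVP, -11.2 kcal/mol at B3LYP-D3(BJ)/def2-TZVP; that is a shift of +8.3 kcal/mol. Among the 139 steps counted for this class, the shift has its median at +11.6 kcal/mol; +6.5 kcal/mol to +13.0 kcal/mol holds eight of ten; among those counted, this step lies inside that span. For a further step in this class, the reaction energy at B3LYP-D3(BJ)/def2-TZVP is estimated as the one at B3LYP-D3(BJ)/def2-SVP plus 11.6 kcal/mol, allowing 5.1 kcal/mol, as far as that span reaches from the median; the margin tells how well the one level can stand in for the other in this class, not how accurate either is. Applied to this step, the rule turns -19.5 kcal/mol into -7.9 kcal/mol (plus 11.6 kcal/mol), against -11.2 kcal/mol at B3LYP-D3(BJ)/def2-TZVP, 3.3 kcal/mol away, inside the margin.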